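`CC(C)[C@H:9]([CH:2]=[CH2:6])[N+:7](C)(C)[O-:8]>>CC(C)/[CH:9]=[CH:2]/[CH2:6][O:8][N:7](C)C`

`CCOC(=O)[C@@H:9]([CH:2]=[CH2:6])[N+:7](C)(C)[O-:8]>>CCOC(=O)/[CH:9]=[CH:2]/[CH2:6][O:8][N:7](C)C`

The two reactions drawn here belong to one class: read from left to right, each is a [2,3]-Meisenheimer rearrangement of an allylic amine oxide.

One group is changed between the two structures, and it stands on C9: the isopropyl member has an isopropyl group there, and the ethoxycarbonyl member has an ethyl ester group, joined to C9 through its carbonyl carbon. The rest of the starting molecule is the same in both. N7 carries two methyl groups and a formal positive charge, O8 is bonded to N7 and carries a formal negative charge, and N7 is bonded to C9. C9 also holds one hydrogen and the vinyl group, in which C2 is double-bonded to the end carbon C6. Both reactions make the same changes. The new bond C6-O8 forms, and C9-N7 breaks. C6-C2 drops to a single bond, and C2-C9 rises to a double bond. The changed group therefore sits right on a reacting atom, the carbon that gives up nitrogen. Each product is an open chain with no formal charges: nitrogen keeps its two methyl groups and its bond to oxygen, and oxygen is now bonded to C6. The new alkene is drawn trans, with C6 at one end and the changed group at the other.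

Gaps of 1.0 kcal/mol or less are left uncalled; no structure is optimised anew for either level: the geometries are those of B3LYP-D3(BJ)/def2-SVP; both members' barriers are counted from the reactant at its lowest located minimum; the kind of energy and the medium stay the same throughout: electronic energy, in the gas phase.

For the isopropyl member the barrier at B3LYP-D3(BJ)/def2-SVP is 10.8 kcal/mol, for the ethoxycarbonyl member it is 3.2 kcal/mol; between the two lies a gap of 7.6 kcal/mol, the ethoxycarbonyl member being the lower.

The isopropyl member comes to a barrier of 11.6 kcal/mol at B3LYP-D3(BJ)/def2-TZVP, the ethoxycarbonyl member to one of 5.0 kcal/mol; between the two lies a gap of 6.6 kcal/mol, the ethoxycarbonyl member being the lower.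

Set against B3LYP-D3(BJ)/def2-SVP, B3LYP-D3(BJ)/def2-TZVP moves the isopropyl member's barrier by +0.8 kcal/mol and the ethoxycarbonyl member's by +1.8 kcal/mol; taken as the ethoxycarbonyl member's barrier less the isopropyl member's, the gap is -7.6 kcal/mol at B3LYP-D3(BJ)/def2-SVP and -6.6 kcal/mol at B3LYP-D3(BJ)/def2-TZVP, a move of 1.0 kcal/mol.

Taking the counted pairs of the class together, 128 pairs of 81 reactions, by size, the median move is 2.4 kcal/mol for a barrier and 0.5 kcal/mol for a gap, and eight gaps of ten move by 1.2 kcal/mol or less; where the gap is called at B3LYP-D3(BJ)/def2-SVP, in 64 pairs, the order holds at B3LYP-D3(BJ)/def2-TZVP in 55, turns in none and is too close to call in 9; this pair is one of those counted.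

Where a further pair of the class comes in, what the gap is at B3LYP-D3(BJ)/def2-SVP serves as the estimate at B3LYP-D3(BJ)/def2-TZVP, and eight of ten stay within 1.2 kcal/mol of that; against a gap's 0.5 kcal/mol, a barrier's own median move is 2.4 kcal/mol: twice as much or more; these numbers leave aside how near either level comes to the truth.

The gap of this pair moves by 1.0 kcal/mol, which lies within the 1.2 kcal/mol that covers eight cases of ten; the order of the two holds, with the ethoxycarbonyl member the lower at B3LYP-D3(BJ)/def2-SVP as at B3LYP-D3(BJ)/def2-TZVP.

How often such an estimate holds was counted on some computed cases of the class; for further cases it may hold less often.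

The barriers are better taken from ωB97M-V/def2-TZVP, which on the same geometries gives 20.1 kcal/mol for the isopropyl member and 12.1 kcal/mol for the ethoxycarbonyl member.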